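`C=[CH:3][O:1][N:5](C)[C:8](N)=O`

Two bonds carry this rearrangement: N5-C3 forms and C3-O1 breaks. In the reactant `C=[CH:3][O:1][N:5](C)[C:8](N)=O` the vinyl carbon C3 is bonded to the oxygen O1, and O1 in turn is bonded to the nitrogen N5, which also bears a methyl group and the carbonyl carbon C8 of the carbamoyl group. In the product `C=[CH:3][N+:5](C)([O-:1])[C:8](N)=O` the vinyl group stands on N5, the nitrogen has four substituents and a formal positive charge, and O1 remains on N5 as an oxide with a formal negative charge. The O1-N5 link is drawn single on both sides. The vinyl group thus moves from one atom to its direct neighbour, and the reacting atoms C3, O1 and N5 form a ring of three atoms at the transition state.

The drawn structures leave several things open. How high is the barrier for a shift of this kind? Where on the path does the transition state lie? Does the change take place in one stage or in several? The discussion below follows the computed path from the reactant end to the product end and takes up each question where the path reaches it.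

Two conventions are needed at this point. For the bonds, by bond order is meant the Wiberg bond order in the IAO basis, by charge the IAO charge. For the energies, barriers are counted from the minimum at the reactant end of the path; unless something else is named they are given in electronic energy, in the gas phase, at B3LYP-D3(BJ)/def2-SVP.

As to the course of the change, along the path the bonds change in one stage. The place to look within that stretch is the middle, where C3 stands between its old partner and its new one. The calculation gives the following there: 50% into the stretch of the path in which the bonds change, the electronic energy at B3LYP-D3(BJ)/def2-SVP in the gas phase stands at 52.3 kcal/mol above the minimum at the reactant end of the path; N5-C3 is 1.70 Å long (bond order 0.41), C3-O1 is 1.57 Å long (0.72).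

The next matter is the position of the saddle point. According to the calculation, the transition state comes at 64% of the stretch of the path in which the bonds change, and judged by how far the bond changes have come, the transition state is late. For the two bonds taken singly, N5-C3 is half changed at 54% of the stretch of the path in which the bonds change, while C3-O1 is half changed at 62% of that stretch. The calculation settles nothing beyond these two positions, and this discussion makes no further claim about them.

The top of the path is then the quantity of interest. The calculation gives a barrier of 57.3 kcal/mol in electronic energy above the minimum at the reactant end of the path at B3LYP-D3(BJ)/def2-SVP in the gas phase. A single-point energy on the same geometries gives a barrier of 55.7 kcal/mol in electronic energy above the minimum at the reactant end of the path at ωB97M-V/def2-TZVP//B3LYP-D3(BJ)/def2-SVP in the gas phase.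

What remains is the product end of the stretch, where the points of interest are the contact that C3 keeps with O1 and the energy at which the path then stands. In the calculation, 96% into the stretch of the path in which the bonds change, the electronic energy at B3LYP-D3(BJ)/def2-SVP in the gas phase stands at 43.1 kcal/mol above the minimum at the reactant end of the path; N5-C3 is 1.48 Å long (bond order 0.91), C3-O1 is 1.93 Å long (0.17).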